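The reactant end of the path holds two molecules, and this step joins them into a single ring: `C[C:2]#[N+:9][CH2-:7].CN(C)C(=O)[C:3]#[N:8]>>CN(C)C(=O)[C:3]1=[N:8][C:2](C)=[N:9][CH2:7]1`. In `C[C:2]#[N+:9][CH2-:7]`, C2 carries a methyl group and is triply bonded to N9; N9 bears the formal positive charge and is singly bonded to C7, a methylene end that bears the formal negative charge. In `CN(C)C(=O)[C:3]#[N:8]`, C3 is triply bonded to N8, and its other neighbour is the carbonyl carbon of the dimethylamide group. The step drawn here, read from left to right, is a 1,3-dipolar cycloaddition of a nitrile ylide to a nitrile. Of the two ways round in which partners of these two kinds can join, the other one is the one that the few reported additions, mostly with activated partners, are held to take; this one is computed here as a rival to it.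

The product `C[C:2]1=[N:9][CH2:7][C:3](C(=O)N(C)C)=[N:8]1` is drawn as a five-membered ring, neutral overall, with a methyl group and the dimethylamide group on it. Two bonds form, C2-N8 and C7-C3, and these two close that ring. Reading round it from C3 gives N8, then C2, then N9, then C7, and back to C3. The chain C2, N9, C7 comes from `[CH2-:7][N+:9]#[C:2]C` and the pair C3, N8 comes from `CN(C)C(=O)[C:3]#[N:8]`. C2 keeps its methyl group, C3 keeps the dimethylamide group, and C7 keeps its two hydrogens. N8-C3, drawn triple in `CN(C)C(=O)C#N`, is drawn double in the product, and C2-N9 likewise goes from triple to double. C7-N9 is drawn single on both sides.

What remains open is how high the path climbs and where along it the transition state stands. In the calculation, the path runs in one stage. As a convention, barriers are counted from the complex of the two partners; unless something else is named they are given in electronic energy, in the gas phase, at B3LYP-D3(BJ)/def2-SVP. Likewise, bond orders are Wiberg bond orders in the IAO basis and charges are IAO charges.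

The pairs to watch on this path are C2 with N8 and C7 with C3. 26% into the stretch of the path in which the bonds change, the electronic energy at B3LYP-D3(BJ)/def2-SVP in the gas phase stands at 11.1 kcal/mol above the complex of the two partners; C2-N8 is 2.47 Å long (bond order 0.12), C7-C3 is 2.56 Å long (0.13).

Where does the transition state lie? The transition state lies at 37% of the stretch of the path in which the bonds change.

How high does that transition state stand? The calculation gives an 11.8 kcal/mol barrier in electronic energy above the complex of the two partners at B3LYP-D3(BJ)/def2-SVP in the gas phase. Beside it stands a 12.8 kcal/mol barrier in electronic energy above the complex of the two partners at ωB97M-V/def2-TZVP//B3LYP-D3(BJ)/def2-SVP in the gas phase.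

How far have the two forming bonds come at that point? Early or late is judged here by the bond orders: on average the two forming bonds have come 20% of their way at the transition state (early under 40%, late over 60%), which makes it early; the place on the way, in per cent of the stretch, is a second measure.

On the product side of the barrier, the pairs to read again are C2 with N8 and C7 with C3. 99% into the stretch of the path in which the bonds change, the electronic energy at B3LYP-D3(BJ)/def2-SVP in the gas phase stands at 41.1 kcal/mol below the complex of the two partners; C2-N8 is 1.57 Å long (bond order 0.98), C7-C3 is 1.51 Å long (0.98). From the point at 99% of that stretch the energy has 16.7 kcal/mol yet to fall to the minimum at the product end of the path. The step comes with a reaction energy of -57.8 kcal/mol in electronic energy between the minima at the two ends of the path at B3LYP-D3(BJ)/def2-SVP in the gas phase.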